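`[CH:5]#[N+:1][CH2-:6].COC[C:7]#[CH:2]>>COC[C:7]1=[CH:2][CH:5]=[N:1][CH2:6]1`

`[CH:5]#[N+:1][CH2-:6].CC(C)(C)[C:7]#[CH:2]>>CC(C)(C)[C:7]1=[CH:2][CH:5]=[N:1][CH2:6]1`

Each of the two reactions drawn here, read from left to right, is a 1,3-dipolar cycloaddition of a nitrile ylide to an alkyne.

The nitrile ylide `[CH:5]#[N+:1][CH2-:6]` is the same molecule in the methoxymethyl member and the tert-butyl member. Its C5 carries one hydrogen and is triply bonded to N1, which bears a positive formal charge; C6, a methylene end on N1, bears a negative one. The partner in each member is a terminal alkyne, with C2 carrying the hydrogen and C7 carrying the substituent. The same two bonds form in both reactions: C5-C2 and C6-C7. No bond is drawn as breaking. C2-C7 is a triple bond in the alkyne and a double bond in the product, and the triple bond between C5 and N1 becomes a double bond as well. The one group that is changed stands directly on C7, a reacting atom and an end of the new C6-C7 bond: a methoxymethyl group in one member, a tert-butyl group in the other. Each product is a neutral five-membered ring of C7, C2, C5, N1 and C6, with that group on C7.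

The energies at both levels rest on the geometries optimised at B3LYP-D3(BJ)/def2-SVP; for either member a barrier is the height above the separated molecules; the kind of energy and the medium stay the same throughout: electronic energy, in the gas phase; at 1.0 kcal/mol or less a gap counts as too close to call. The methoxymethyl member's barrier stands at 5.4 kcal/mol and the tert-butyl member's at 8.9 kcal/mol at B3LYP-D3(BJ)/def2-SVP; between the two lies a gap of 3.5 kcal/mol, the methoxymethyl member being the lower. The methoxymethyl member comes to a barrier of 7.8 kcal/mol at ωB97M-V/def2-TZVP, the tert-butyl member to one of 11.4 kcal/mol, a gap of 3.6 kcal/mol with the methoxymethyl member as the lower. From B3LYP-D3(BJ)/def2-SVP to ωB97M-V/def2-TZVP the methoxymethyl member's barrier moves by +2.4 kcal/mol and the tert-butyl member's by +2.5 kcal/mol: the gap (the tert-butyl member's barrier less the methoxymethyl member's) goes from +3.5 kcal/mol to +3.6 kcal/mol and so moves by 0.1 kcal/mol. Taking the counted pairs of the class together, 242 pairs of 245 reactions, the median size of a barrier's move is 2.7 kcal/mol, that of a gap's move 0.4 kcal/mol; 0.7 kcal/mol or less is the move of eight gaps in ten; 167 of the pairs have a gap that is called at B3LYP-D3(BJ)/def2-SVP: at ωB97M-V/def2-TZVP the order is kept in 131 of these, turned round in none and too close to call in 36; this pair is among those counted. With a further pair of the class in view, what the gap is at B3LYP-D3(BJ)/def2-SVP serves as the estimate at ωB97M-V/def2-TZVP, and eight of ten stay within 0.7 kcal/mol of that; a barrier by itself moves by 2.7 kcal/mol in the median, at least twice as far as a gap (0.4 kcal/mol); none of these numbers says how accurate either level is. Here the gap moves by 0.1 kcal/mol, which is within the allowance of 0.7 kcal/mol; and the order stands: the lower barrier is the methoxymethyl member's at B3LYP-D3(BJ)/def2-SVP and at ωB97M-V/def2-TZVP.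

How often such an estimate holds was counted on some computed cases of the class; for further cases it may hold less often.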